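The hydrogen member is drawn as `[CH2:3]=[CH:2][CH:1]=[CH2:5].C[N:6]=[O:4]>>C[N:6]1[CH2:3][CH:2]=[CH:1][CH2:5][O:4]1`, the acetoxy member as `CC(=O)O/[CH:5]=[CH:1]/[CH:2]=[CH2:3].C[N:6]=[O:4]>>CC(=O)O[C@H:5]1[CH:1]=[CH:2][CH2:3][N:6](C)[O:4]1`.

The pair shown is made of two reactions of a single class: from left to right as drawn, a hetero-Diels-Alder reaction of a diene with a heterodienophile each time.

In both reactions the heterodienophile is `C[N:6]=[O:4]`: N6 carries a methyl group and is doubly bonded to O4. The diene in both is a chain of four carbons running C3, C2, C1, C5, with double bonds at C3-C2 and C1-C5. The left-hand side of the hydrogen member holds the heterodienophile beside the diene `[CH2:3]=[CH:2][CH:1]=[CH2:5]`; that of the acetoxy member holds it beside the diene `CC(=O)O/[CH:5]=[CH:1]/[CH:2]=[CH2:3]`. Each right-hand side is one molecule, `C[N:6]1[CH2:3][CH:2]=[CH:1][CH2:5][O:4]1` for the hydrogen member and `CC(=O)O[C@H:5]1[CH:1]=[CH:2][CH2:3][N:6](C)[O:4]1` for the acetoxy member, with a ring of six atoms running N6, C3, C2, C1, C5, O4. The right-hand sides have two bonds that the left-hand sides lack, C3-N6 and C5-O4. Within the ring, C3-C2, C1-C5 and N6-O4 each drop to a single bond, and C2-C1 rises to a double bond. The group that is changed stands on C5: a hydrogen in the hydrogen member, an acetoxy group, attached through its ester oxygen, in the acetoxy member. On the left-hand side this is a terminal carbon of the diene, on the right-hand side the ring carbon bonded to O4: each time the group sits directly on an atom whose bonds change.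

Two reaction energies within 1.0 kcal/mol of each other are too close to call; otherwise the more negative one is named as the lower; a reaction energy is, for both members, the difference between the separate, relaxed molecules of the two sides, left-hand side subtracted from right-hand side; what is compared throughout is the electronic reaction energy at B3LYP-D3(BJ)/def2-SVP; structures are not part of the comparison: reactants and products are the gas-phase ones in both media.

The hydrogen member's reaction energy in the gas phase amounts to -36.1 kcal/mol, the acetoxy member's to -38.4 kcal/mol; the two differ by 2.3 kcal/mol, with the acetoxy member the lower.

The hydrogen member has a reaction energy of -35.3 kcal/mol in a conductor-like polarizable continuum model of toluene, the acetoxy member one of -37.9 kcal/mol; the difference comes to 2.6 kcal/mol, and the lower value belongs to the acetoxy member.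

The difference, the acetoxy member's reaction energy less the hydrogen member's, is what a formal exchange would cost or give: the acetoxy member's reaction forwards together with the hydrogen member's backwards.

The hydrogen member's reaction energy shifts by +0.8 kcal/mol between the gas phase and the conductor-like model of toluene; the acetoxy member's shifts by +0.5 kcal/mol; the difference reads -2.3 kcal/mol in the gas phase and -2.6 kcal/mol in the conductor-like model of toluene and so changes by 0.3 kcal/mol.

For this class the count runs over 479 pairs, which draw on 470 reactions: the median shift of a reaction energy is 1.1 kcal/mol in size, the median change of a difference 0.3 kcal/mol; eight in ten differences change by 0.7 kcal/mol or less; ranking is possible in the gas phase for 337 pairs: in the conductor-like model of toluene the ranking comes out the same in 324, opposite in none, too close to call in 13; that count includes this pair.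

For a pair of the class that was not counted, take the difference as it stands in the gas phase and use that value in the conductor-like model of toluene: eight pairs out of ten stay within 0.7 kcal/mol; the lower member stays the lower in 324 of 337 pairs that can be ranked; the 0.3 kcal/mol of a difference compares with 1.1 kcal/mol for a reaction energy on its own: at least double; the accuracy of the continuum model is not what these counts test.

The rule, applied to this pair, misses by 0.3 kcal/mol, within the 0.7 kcal/mol allowed; in the gas phase as in the conductor-like model of toluene, the lower reaction energy belongs to the acetoxy member.

How often such an estimate holds was counted on some computed cases of the class; for further cases it may hold less often.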